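`N/[CH:2]=[C:6](\N)C[C:8](O)=[O:3]`

Both reactants carry a carboxylic acid on a methylene arm that hangs from C6, one end of the double bond C6-C2. C6 bears an amino group in each case. The other end, C2, bears an amino group in the amino member, `N/C=C(\N)CC(=O)O`, and a hydroxy group in the hydroxy member, `N/C(=C\O)CC(=O)O`. The varied group thus sits directly on a reacting atom.

What has to happen is the same in both, written out for the amino member as `N/[CH:2]=[C:6](\N)C[C:8](O)=[O:3]>>N[CH:2]1[O:3][C:8]2(O)C[C:6]21N`. C8-C6 forms and C2-O3 forms. The reacting atoms make up a ring of four atoms at the transition state. The product of the amino member is `NC1OC2(O)CC12N`.

Which group on C2 should help? The forecaster reasoned that C6 would act as the nucleophilic end toward C8. It reasoned that positive charge would build up on C2 until O3 closes onto it. A donor on C2 was expected to push density toward C6 and to steady that positive charge as well. The forecaster judged nitrogen to be the stronger donor of the two and expected the amino member to pass with the lower barrier by a moderate margin.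

How high are the two barriers? A word on conventions: unless something else is named, an energy here is an electronic energy at ωB97M-V/def2-TZVP on geometries from B3LYP-D3(BJ)/def2-SVP in the gas phase, and a barrier is counted from the minimum at the reactant end of the path. On the order of the two, the blind forecast that the amino member would have the lower barrier holds: the barrier in electronic energy above the minimum at the reactant end of the path at ωB97M-V/def2-TZVP//B3LYP-D3(BJ)/def2-SVP in the gas phase for the hydroxy member, 68.2 kcal/mol, is higher than that for the amino member, 61.9 kcal/mol. The calculation finds that the barrier in electronic energy above the minimum at the reactant end of the path at ωB97M-V/def2-TZVP//B3LYP-D3(BJ)/def2-SVP in the gas phase of the hydroxy member lies 6.3 kcal/mol above that of the amino member. On the size of the difference, the blind forecast of 4.0 kcal/mol for the gap by which the amino member would lie below the other, both barriers taken in electronic energy above the minimum at the reactant end of the path at ωB97M-V/def2-TZVP//B3LYP-D3(BJ)/def2-SVP in the gas phase, came out 2.3 kcal/mol too small.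

Where do the two steps end? The calculation finds that the reaction energy in electronic energy between the minima at the two ends of the path at ωB97M-V/def2-TZVP//B3LYP-D3(BJ)/def2-SVP in the gas phase for the hydroxy member, 46.6 kcal/mol, is lower than that for the amino member, 47.7 kcal/mol.

How far have the new bonds come at the top? Here bond orders are Wiberg bond orders in the IAO basis and charges are IAO charges, at B3LYP-D3(BJ)/def2-SVP. According to the calculation, the transition state is central in both members, and the mean share of their change in bond order that the two forming bonds have made at the transition state of the amino member, 59%, and that at the transition state of the hydroxy member, 55%, are about the same. Within each member the two bonds can be set against each other: at the transition state of the amino member, C8-C6 is further along than C2-O3, and at the transition state of the hydroxy member, C2-O3 is less advanced than C8-C6. On the evenness of the changes, the calculation gives that the synchronicity at the transition state of the amino member, 0.64, is smaller than that at the transition state of the hydroxy member, 0.73.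

What charge sits on the atom that bears the varied group? For C2 the calculation finds that the charge on C2 at the transition state of the amino member, 0.16 e, is more negative than that at the transition state of the hydroxy member, 0.27 e. Its partner in the new carbon-oxygen bond comes next, and the calculation gives that the charge on O3 at the transition state of the amino member, -0.66 e, is more negative than that at the transition state of the hydroxy member, -0.62 e. The carbonyl carbon appears as C8 with a charge of 0.47 e at the transition state of the amino member and as C8 with a charge of 0.49 e at the transition state of the hydroxy member.

And the charge on C6 at the transition state?

In this pair the lower barrier in electronic energy above the minimum at the reactant end of the path at ωB97M-V/def2-TZVP//B3LYP-D3(BJ)/def2-SVP in the gas phase goes with the less negative charge on C6 at the transition state.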